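What barrier does `c1(Cl)nc(N)nc2n(cnc21)Cc1ncc(C)[c:5](c1C)[Cl:3].c1cc[c:6]([O-:8])cc1>>c1nc(c(C)[c:5]([O:8][c:6]2ccccc2)c1C)Cn1c2c(c(Cl)nc(n2)N)nc1.[Cl-:3]` have, and how long are the two changing bonds at its transition state?

On seeing these structures, the forecaster reasoned that the ring nitrogen could take up the negative charge from attack at C5. The forecaster thought the ring weakly activated, and it reasoned that the two methyl groups beside C5 would donate electron density weakly and obstruct the approach of O8. The forecaster judged phenoxide to be a fairly weak nucleophile, so O8 should have to come in close before enough charge flowed into the ring. It expected C5-O8 to be clearly longer at the saddle point than in the product. The forecaster expected C5-Cl3 to be stretched at the saddle point, because C5 would have pyramidalised and chloride would have begun to leave. The forecaster also expected the phenoxide to bind strongly to acidic hydrogens such as those of the amino group or the bridging methylene. It reasoned that this binding would have to be given up when the anion moved to C5. It concluded that the lost binding would raise the barrier along with the weak activation and the methyl groups.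

The drawing shows an attack of an anionic nucleophile on an aromatic carbon that carries a halogen.

Both energies and geometries were produced by OrbMol v2 (a neural network potential).

The scale is gas-phase electronic energy, from the complex of both partners.

Take the height of the barrier to begin with. The computation finds a barrier of 11.7 kcal/mol, and the blind guess of 26.0 kcal/mol for the barrier proved 14.3 kcal/mol too high. Next comes a reaction energy of -15.9 kcal/mol, from start to end of the path, where the products lie together as one complex. Just one starting arrangement and conformer of the partners was followed.

Now look at the bonds themselves. GFN2-xTB gave the Wiberg bond orders and the charges. The saddle point carries C5-O8 with a bond order of 0.47 in the transition state, C5-Cl3 with a bond order of 0.86 and C6-O8 with a bond order of 1.21.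

Now the lengths, beginning with the carbon-oxygen bond. In the product, the optimised structure shows a C5-O8 length of 1.38 Å at the product end. The saddle point shows C5-O8 of length 1.83 Å in the transition state. The forecast of 1.85 Å for C5-O8 turned out 0.02 Å too long.

Turning to the carbon-chlorine bond, the reactant has C5-Cl3 of length 1.73 Å at the path's start. The transition state has C5-Cl3 measuring 1.81 Å at the transition state, and the guess of 2.15 Å for C5-Cl3 was 0.34 Å too long. The potential imitates ωB97M-V/def2-TZVPD. The energy of the saddle point was lowered by three tenths of a kcal/mol, a shift fitted to DFT on steps of this kind.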